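Take the step as drawn, `O=[N+]([O-])c1ccc([S@:5](=O)[O:1][CH2:8][C:6]#[CH:9])cc1>>O=[N+]([O-])c1ccc([S@@:5](=O)([CH:9]=[C:6]=[CH2:8])=[O:1])cc1`, and read the groups on its reacting atoms. What sits on the left-hand sulfur? S5 carries a benzene ring with a nitro group at the para position, a doubly bonded oxygen, and O1, which is singly bonded to S5 and to C8. And what lies beyond O1? C8 is a methylene carbon, its other neighbour is C6, and C6 is triply bonded to C9, the alkyne end, which bears one hydrogen. As drawn, from left to right, this step is a [2,3] rearrangement of a propargyl sulfinate to an allenyl sulfone.

Now you turn to the right-hand molecule. What is on S5 there? You count four groups: the nitro-bearing ring, two doubly bonded oxygens, one of them O1, and C9. The three carbons form an allene, with C9 at the sulfur end, C6 in the centre and C8 as the methylene end.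

Which bond is new? C9-S5 forms, and it joins sulfur to the carbon that was the alkyne end on the left. Which bond is gone? C8-O1 breaks, and C8 has no oxygen on it on the right. C8 and C9 are the two ends of the three-carbon unit, with C6 between them: sulfur's new partner is the end opposite the one that held O1. What else differs in the drawing? O1-S5 rises to a double bond. C6-C8 rises to a double bond. C9-C6 is triple on the left and double on the right.

The comparison is of electronic energies in the gas phase; reaction energies are differences between the reactant and the product, each at its lowest located minimum; both levels are run on one set of geometries, from B3LYP-D3(BJ)/def2-SVP. From M06-2X/def2-TZVP to ωB97M-V/def2-TZVP this step's reaction energy goes from -11.0 kcal/mol to -13.8 kcal/mol; the shift is -2.8 kcal/mol. Within the class, over 78 counted steps, shifts run from -3.6 kcal/mol to -2.5 kcal/mol in eight cases of ten, with a median of -3.1 kcal/mol; this step is among those counted and lies inside that span. With a further step of this class in hand, its reaction energy at M06-2X/def2-TZVP less 3.1 kcal/mol stands for the one at ωB97M-V/def2-TZVP; the margin is 0.6 kcal/mol, that span's farthest reach from its median; the margin tells how well the one level can stand in for the other in this class, not how accurate either is. Applied to this step, the rule turns -11.0 kcal/mol into -14.1 kcal/mol (less 3.1 kcal/mol), where ωB97M-V/def2-TZVP gives -13.8 kcal/mol; 0.3 kcal/mol apart, inside the margin.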